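Read the groups off the drawing: `FC[C:9]#[CH:6].C[BH:1]C>>C[B:1](C)/[CH:6]=[CH:9]/CF`. The terminal carbon C6 of `FC[C:9]#[CH:6]` carries one hydrogen, and the inner carbon C9 carries a fluoromethyl group. The boron B1 of `C[BH:1]C` carries two methyl groups and the hydrogen H1. Two bonds form, C6-B1 and C9-H1, and one breaks, B1-H1, so H1 moves from boron to carbon. The step drawn here, read from left to right, is a hydroboration of an alkyne by a free monomeric borane, boron and hydrogen adding to one side over four centres.

From these structures one would expect a low barrier from the complex of the two partners. The forecaster reasoned that the alkyne would be electron-rich and that boron would be a strong acceptor. The forecaster pictured one smooth motion, a hydride shift coupled to carbon-boron bond formation. The two methyl groups should dampen the pull of boron and nudge the barrier upward. The fluoromethyl group should draw electron density from the alkyne and nudge the barrier upward as well.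

The forecaster argued that the carbon-boron contact would develop first and would pull the hydride along. B1-H1 was expected to lengthen while C9-H1 stayed long, so B1-H1 should change ahead of C9-H1. The forecaster judged that a strongly exothermic step with a low barrier would have an early transition state. The forecaster assumed that the path would run in one continuous stage, with no hidden intermediate.

What follows is electronic energy at B3LYP-D3(BJ)/def2-SVP in the gas phase wherever nothing else is named, with each barrier counted from the complex of the two partners. By bond order is meant the Wiberg bond order in the IAO basis.

Look at the atoms around B1: at 2% of the stretch of the path in which the bonds change the electronic energy at B3LYP-D3(BJ)/def2-SVP in the gas phase is 3.1 kcal/mol above the complex of the two partners, with C6-B1 at 2.30 Å (bond order 0.18), C9-H1 at 2.42 Å (0.00), B1-H1 at 1.21 Å (0.94).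

Where does the transition state lie? The transition state lies at 30% of the stretch of the path in which the bonds change. The atoms to watch there are C6 and H1: at 30% of the stretch of the path in which the bonds change the electronic energy at B3LYP-D3(BJ)/def2-SVP in the gas phase is 6.1 kcal/mol above the complex of the two partners, with C6-B1 at 1.81 Å (bond order 0.50), C9-H1 at 1.92 Å (0.09), B1-H1 at 1.24 Å (0.79).

How high is the climb? The calculation has a barrier in electronic energy above the complex of the two partners at ωB97M-V/def2-TZVP//B3LYP-D3(BJ)/def2-SVP in the gas phase that comes to 6.1 kcal/mol. Beside it stands a barrier in electronic energy above the complex of the two partners at B3LYP-D3(BJ)/def2-SVP in the gas phase that comes to 6.1 kcal/mol. The blind forecast of 10.0 kcal/mol for the barrier in electronic energy above the complex of the two partners at B3LYP-D3(BJ)/def2-SVP in the gas phase was 3.9 kcal/mol too high.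

On the character of the saddle point, the blind forecast that the transition state would be early holds: judged by how far the bond changes have come at the transition state, 24% on average (under 40% early, over 60% late), the transition state is early; the per cent of the stretch says where it lies on the way, which is another measure.

Do the bonds change together or one after the other? Along the path C6-B1 changes before C9-H1. For the other pair, the blind forecast that B1-H1 would change before C9-H1 along the path has the bond orders leaning in its favour: they put B1-H1 ahead at the transition state, though the lead is not large enough on every measure for a firm call. The forecast that the path would run in one stage holds: the path has a single stage.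

The point at 30% of the stretch of the path in which the bonds change is not the path's end: its energy stands 56.8 kcal/mol above the minimum at the product end of the path. The step has a reaction energy of -50.7 kcal/mol in electronic energy between the minima at the two ends of the path at B3LYP-D3(BJ)/def2-SVP in the gas phase.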